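A: Start from the drawing, `C1COC(/[CH:3]=[CH:6]/[O:4][CH2:8][CH:1]=[CH2:2])O1`. O4 is an ether oxygen between two carbons. On one side it holds the methylene C8, which carries the vinyl group C1 and C2. On the other side it holds the alkene carbon C6, and C6 is doubly bonded to C3.

B: And what sits on C3?

A: The acetal carbon of a dioxolane, a five-membered ring with two oxygens. That ring is drawn alike on both sides of the arrow. The product is `C1COC([C@@H:3]([CH2:2][CH:1]=[CH2:8])[CH:6]=[O:4])O1`, where C6 has become an aldehyde carbon and C3 a stereocentre bearing an allyl group.

B: So list the bonds.

A: C3-C2 forms. O4-C8 breaks. C6-O4 rises to a double bond, and so does C8-C1. C3-C6 drops to a single bond, and C1-C2 does likewise.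

B: Six atoms, then, each taking part in two of these changes. What ring do they make at the saddle point?

A: The reacting atoms form a ring of six atoms, and the shape found for it is a boat.

B: My questions are these. How high is the barrier? Where on the path does the transition state lie? Do the breaking and the forming bond change together or one after the other?

A: Two conventions are needed for that. For the energies, energies are given in electronic energy at B3LYP-D3(BJ)/def2-SVP in the gas phase, unless something else is named, and a barrier is counted from the minimum at the reactant end of the path. For the bonds, by bond order is meant the Wiberg bond order in the IAO basis.

B: Then walk the path from the reactant end. Take a point on the way up and look at the two ends of the ring, the carbon-oxygen bond and the gap between the two carbon termini.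

A: In the calculation, 27% into the stretch of the path in which the bonds change, the electronic energy at B3LYP-D3(BJ)/def2-SVP in the gas phase stands at 27.7 kcal/mol above the minimum at the reactant end of the path; C3-C2 is 2.54 Å long (bond order 0.14), O4-C8 is 1.82 Å long (0.58).

B: Where does the top come?

A: By the computed profile, the transition state lies at 40% of the stretch of the path in which the bonds change.

B: And the height there?

A: The saddle point stands for a 29.9 kcal/mol barrier in electronic energy above the minimum at the reactant end of the path at B3LYP-D3(BJ)/def2-SVP in the gas phase. A single-point energy on the same geometry yields a 36.1 kcal/mol barrier in electronic energy above the minimum at the reactant end of the path at ωB97M-V/def2-TZVP//B3LYP-D3(BJ)/def2-SVP in the gas phase.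

B: Now pass the top. I want the same two distances on the product side, and the energy that goes with them.

A: On that side, 76% into the stretch of the path in which the bonds change, the electronic energy at B3LYP-D3(BJ)/def2-SVP in the gas phase stands at 17.4 kcal/mol above the minimum at the reactant end of the path; C3-C2 is 1.98 Å long (bond order 0.72), O4-C8 is 2.35 Å long (0.07).

B: That leaves the question of sequence for the two bonds.

A: As for the sequence, along the path O4-C8 changes before C3-C2.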